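`C/[N+:5]([CH2-:8])=[CH:3]\c1ccc(F)cc1.C[CH:9]=[CH2:4]>>C[N:5]1[CH2:8][C@H:9](C)[CH2:4][C@@H:3]1c1ccc(F)cc1`

`C[N+:5](=[CH2:3])[CH2-:8].C[CH:9]=[CH2:4]>>C[N:5]1[CH2:3][CH2:4][C@H:9](C)[CH2:8]1`

One class holds both reactions shown: taken from left to right as drawn, either one is a 1,3-dipolar cycloaddition of an azomethine ylide to an alkene.

Both reactions use the same alkene and build the same kind of ring. On each left-hand side stands propene, with C4 as its terminal carbon, C9 as the carbon that bears the methyl group, and a double bond between them. Beside it stands an azomethine ylide: N5 carries a methyl group and a formal plus charge, it is double-bonded to C3 and single-bonded to C8, and C8 is a methylene end with the formal minus charge. Each right-hand side is one neutral molecule, a saturated five-membered ring of N5, C8, C9, C4 and C3, with methyl groups on N5 and C9. Two new bonds close that ring: C3-C4 forms and C8-C9 forms. C3-N5 drops to a single bond and C4-C9 drops to a single bond.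

The one change is the group on C3. In the 4-fluorophenyl member, C3 carries a 4-fluorophenyl ring and one hydrogen on the left-hand side; in the hydrogen member, a second hydrogen stands in that ring's place, and C3 is a plain methylene. Either group sits directly on an atom whose bonds change. On the right-hand side the group stands on C3 too, the ring carbon bonded to N5 and C4.

For both members the reaction energy is taken between the separate, relaxed molecules of the two sides, right-hand side less left-hand side; gas phase and electronic energy are common to the four reaction energies; reaction energies are ranked with their signs, the more negative being the lower, and not ranked at 1.0 kcal/mol or less apart; the structures of reactants and products were optimised once, at B3LYP-D3(BJ)/def2-SVP, and both levels use them. For the reaction energy at B3LYP-D3(BJ)/def2-SVP the calculation returns -67.3 kcal/mol for the 4-fluorophenyl member and -69.1 kcal/mol for the hydrogen member; the two differ by 1.8 kcal/mol, with the hydrogen member the lower. Taken at B3LYP-D3(BJ)/def2-TZVP, the reaction energy is -60.7 kcal/mol in the 4-fluorophenyl member's case and -61.8 kcal/mol in the hydrogen member's: a difference of 1.1 kcal/mol, and the hydrogen member lies lower. On paper, the hydrogen member's reaction forwards and the 4-fluorophenyl member's backwards add up to an exchange, whose energy is the hydrogen member's reaction energy less the 4-fluorophenyl member's. The shifts from B3LYP-D3(BJ)/def2-SVP to B3LYP-D3(BJ)/def2-TZVP are +6.6 kcal/mol (the 4-fluorophenyl member) and +7.3 kcal/mol (the hydrogen member): the difference goes from -1.8 kcal/mol to -1.1 kcal/mol, a change of 0.7 kcal/mol. In this class, where 381 pairs of 354 reactions are counted, one reaction energy shifts by 6.7 kcal/mol and a pair's difference by 0.5 kcal/mol (median sizes); in eight pairs out of ten the difference changes by 1.1 kcal/mol at most; ranking is possible at B3LYP-D3(BJ)/def2-SVP for 298 pairs: at B3LYP-D3(BJ)/def2-TZVP the ranking comes out the same in 260, opposite in none, too close to call in 38; this pair was itself counted. On a further pair from this class, take the difference as it stands at B3LYP-D3(BJ)/def2-SVP and use that value at B3LYP-D3(BJ)/def2-TZVP: eight pairs out of ten stay within 1.1 kcal/mol; in 260 of the 298 ranked pairs the lower member stays the same; one reaction energy alone shifts by 6.7 kcal/mol in the median, at least double the 0.5 kcal/mol of a difference; whether either level is right in itself, these counts do not say. In this pair the difference changes by 0.7 kcal/mol, within the rule's 1.1 kcal/mol; the ranking is the same both times: the hydrogen member lies lower at B3LYP-D3(BJ)/def2-SVP and at B3LYP-D3(BJ)/def2-TZVP.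

How often such an estimate holds was counted on some computed cases of the class; for further cases it may hold less often.

For steps of this kind the more reliable ωB97M-V/def2-TZVP puts the reaction energy about 14 kcal/mol lower than B3LYP-D3(BJ)/def2-TZVP does.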